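In `CCC[CH2:6]/[CH:2]=[CH:4]\[CH:7]=[CH2:8]` the carbon C6 carries a propyl chain and the hydrogen H6, and it is joined to C2, the near end of a diene that runs through C4 and C7 to the terminal methylene C8. The product `CCC/[CH:6]=[CH:2]/[CH:4]=[CH:7]\[CH3:8]` has the former H6 on C8, now a methyl group. H6-C6 breaks and H6-C8 forms. C6-C2 rises to a double bond and C4-C7 rises to a double bond, while C2-C4 drops to a single bond and C7-C8 drops to a single bond.

The forecaster reasoned that hydrogen shifts of this kind across an open-chain diene would be slow without heating. It reasoned that the propyl group on the donor carbon should weaken the bond to the migrating hydrogen, and that this should bring the barrier somewhat below that of a plain methyl donor. The unsubstituted methylene end was expected to offer no resistance. For the reaction energy, the forecaster argued that two internal double bonds should be more stable than a diene with a terminal vinyl end. It thought that the cis double bond of the product would temper this advantage.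

A convention comes before any energy: unless something else is named, an energy here is an electronic energy at ωB97M-V/def2-TZVP on geometries from B3LYP-D3(BJ)/def2-SVP in the gas phase, and a barrier is counted from the reactant at its lowest located minimum. For the hydrogen shift the calculation finds a barrier of 38.2 kcal/mol in electronic energy above the reactant at its lowest located minimum at ωB97M-V/def2-TZVP//B3LYP-D3(BJ)/def2-SVP in the gas phase. The blind forecast of 35.0 kcal/mol for the barrier in electronic energy above the reactant at its lowest located minimum at ωB97M-V/def2-TZVP//B3LYP-D3(BJ)/def2-SVP in the gas phase was 3.2 kcal/mol too low. The two sides of the step are separated by a reaction energy of -2.7 kcal/mol in electronic energy between the separate, relaxed molecules of the two sides at ωB97M-V/def2-TZVP//B3LYP-D3(BJ)/def2-SVP in the gas phase. On this second quantity, the blind forecast of -4.0 kcal/mol for the reaction energy in electronic energy between the separate, relaxed molecules of the two sides at ωB97M-V/def2-TZVP//B3LYP-D3(BJ)/def2-SVP in the gas phase was 1.3 kcal/mol too low, which counts as a hit.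

The same saddle point can be evaluated with other functionals and basis sets: on the geometries optimised at B3LYP-D3(BJ)/def2-SVP, the saddle point's and those of the minima on both sides, the barrier in electronic energy above the reactant at its lowest located minimum in the gas phase comes to 34.9 kcal/mol at B3LYP-D3(BJ)/def2-SVP, 37.7 kcal/mol at M06-2X/6-31G(d), 38.1 kcal/mol at M06-2X/def2-TZVP, 36.8 kcal/mol at ωB97X-D/def2-SVP and 38.2 kcal/mol at ωB97M-V/def2-TZVP. The shifts between these values come one by one. In the first case, going from B3LYP-D3(BJ)/def2-SVP to ωB97X-D/def2-SVP//B3LYP-D3(BJ)/def2-SVP, in electronic energy in the gas phase, raises the barrier, counted from the reactant at its lowest located minimum, by 1.9 kcal/mol. Next, going from B3LYP-D3(BJ)/def2-SVP to M06-2X/6-31G(d)//B3LYP-D3(BJ)/def2-SVP, in electronic energy in the gas phase, raises the barrier, counted from the reactant at its lowest located minimum, by 2.8 kcal/mol. Finally, going from B3LYP-D3(BJ)/def2-SVP to M06-2X/def2-TZVP//B3LYP-D3(BJ)/def2-SVP, in electronic energy in the gas phase, raises the barrier, counted from the reactant at its lowest located minimum, by 3.2 kcal/mol.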